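`CCOC(=O)/[CH:8]=[CH:3]/[O:6][CH2:7][C:9]#[CH:2]`

Let us begin with the ring of six atoms in which the bonds change. Going round it on the board we write C8, C3, O6, C7, C9 and C2, and the contact between C2 and C8 closes the ring. Here is the reaction as drawn, from left to right: `CCOC(=O)/[CH:8]=[CH:3]/[O:6][CH2:7][C:9]#[CH:2]>>CCOC(=O)[C@H:8]([CH:2]=[C:9]=[CH2:7])[CH:3]=[O:6]`. As drawn, from left to right, this step is a propargyl Claisen-type [3,3]-sigmatropic rearrangement to an allene.

We read the left side slowly. C8 and C3 share a double bond; C8 carries the ethyl ester group and C3 carries O6. O6 links C3 to the methylene carbon C7. C7 is joined to C9, and C9 is joined by a triple bond to the terminal carbon C2.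

Now the right side. C8 holds one hydrogen and three carbon groups: the ester group, the aldehyde carbon C3, and C2. C3 and O6 make up the aldehyde group. C2, C9 and C7 form the allene, with C7 as its methylene end.

As drawn, two bonds define the step: C8-C2 forms and O6-C7 breaks. The drawing shows the rest of the ring as well: C3-O6 rises to a double bond, C8-C3 drops to a single bond, C7-C9 rises to a double bond, and the triple bond C9-C2 appears as a double bond on the right.

We need two conventions on the board. By bond order is meant the Wiberg bond order in the IAO basis, by charge the IAO charge. What follows is electronic energy at B3LYP-D3(BJ)/def2-SVP in the gas phase wherever nothing else is named, with each barrier counted from the minimum at the reactant end of the path.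

Where does the transition state lie? The transition state lies at 40% of the stretch of the path in which the bonds change. Judged by how far the bond changes have come, the transition state is early.

And how high does it stand? The climb comes out as a barrier in electronic energy above the minimum at the reactant end of the path at B3LYP-D3(BJ)/def2-SVP in the gas phase that comes to 30.2 kcal/mol. Right beside it stands a barrier in electronic energy above the minimum at the reactant end of the path at ωB97M-V/def2-TZVP//B3LYP-D3(BJ)/def2-SVP in the gas phase that comes to 34.7 kcal/mol. The path has a single stage.

How long are C8-C2 and O6-C7 along the path, and what are their bond orders? 50% into the stretch of the path in which the bonds change, the electronic energy at B3LYP-D3(BJ)/def2-SVP in the gas phase stands at 28.5 kcal/mol above the minimum at the reactant end of the path; C8-C2 is 2.10 Å long (bond order 0.46), O6-C7 is 1.94 Å long (0.34).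

And where do C8-C2 and O6-C7 stand near the close of the stretch? 97% into that stretch the energy stands at 0.6 kcal/mol; C8-C2 is 1.58 Å long (bond order 0.91), O6-C7 is 2.38 Å long (0.04).

At 97% of that stretch the path is not yet at its end: the energy there lies 15.6 kcal/mol above the minimum at the product end of the path. The calculation gives a reaction energy in electronic energy between the minima at the two ends of the path at B3LYP-D3(BJ)/def2-SVP in the gas phase that comes to -15.0 kcal/mol.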